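On seeing `CC(C)(C)OC(=O)c1c(NC(=S)Nc2ccccc2)sc2c1CC[N@@H+:5]([C@:11](Oc1ccccc1)(OC(C)(C)C)[O-:7])C2.[nH:2]1[c:1](=[O:3])cccc1>>S=C(Nc1sc2c(c1C(=O)OC(C)(C)C)CC[N:5](C2)[C@:11](Oc1ccccc1)(OC(C)(C)C)[OH:7])Nc1ccccc1.c1c[c:1]([OH:3])[n:2]cc1`, the forecaster thought of the pyridone as a shuttle between two charged centres. The change drawn is a proton relay by way of 2-pyridone which converts a zwitterionic tetrahedral adduct into the neutral one. What can be read off the drawing alone? In the substrate N5 carries H5 and a positive charge, and C11, bonded to N5, carries O7 with a negative charge. In the pyridone N2 carries H2, and C1 is double-bonded to O3. Two bonds form, O7-H2 and H5-O3, and two break, N5-H5 and N2-H2.

What has to be known to judge the barrier? The forecaster reasoned that an alkoxide next to an ammonium centre should be very high in energy in the gas phase. It reasoned that neutralising such a species should be strongly downhill. The forecaster expected the change of the pyridone into its hydroxypyridine tautomer to offset only a little of this driving force. The forecaster pictured the partners as preorganised in a ring, with little reorganisation of the heavy atoms. The forecaster concluded that the barrier should be low.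

And what has to be known about the hydrogens at the saddle point? The forecaster reasoned that O7 should be by far the strongest base present. It thought that H2 should run ahead towards O7. The forecaster pictured H2 past the centre between N2 and O7, so N2-H2 should be clearly stretched. The forecaster thought that pyridonate-like character on the shuttle should make O3 basic enough to pull H5 off N5. The forecaster expected H5 to be shared between N5 and O3 at the saddle.

How high, then, is the barrier? Numbers mean gas-phase electronic energy, measured from the path's first minimum; at the reactant end the molecules form one complex. OrbMol v2 (a neural network potential) supplied both geometries and energies. The balance of the step comes out as a -0.1 kcal/mol reaction energy from start to end of the path, the products lying together as one complex. At this level, and measured from complex to complex, the step is less downhill than the forecaster expected. For the climb, the calculation gives a barrier that comes to 6.7 kcal/mol. The blind forecast of 2.5 kcal/mol for the barrier lies 4.2 kcal/mol under the calculated value. A single conformer and arrangement of the partners was followed, and a lower one is not ruled out.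

What does the geometry say? Take the two bonds at the substrate's own atoms. At N5, the reactant has N5-H5 measuring 1.04 Å at the start of the path, and the saddle point has an N5-H5 length of 1.13 Å at the transition state. At O7, the saddle point has O7-H2 of length 1.10 Å at the transition state, and the product has an O7-H2 distance of 1.00 Å in the path's last minimum.

Lengths alone leave open how much of each bond is present. The Wiberg bond orders were taken from GFN2-xTB. The saddle point shows O7-H2 with a bond order of 0.58 in the transition state and N5-H5 with a bond order of 0.65. Among the heavy atoms, the same structure shows C11-O7 with a bond order of 1.11 and O3-C1 with a bond order of 1.36.

What of the pyridone's nitrogen, where H2 sits in the reactant? The saddle point shows N2-H2 with a bond order of 0.28 at the saddle point. In the reactant the optimised structure has N2-H2 at 1.04 Å at the reactant end of the path, and the saddle point has N2-H2 of length 1.43 Å in the transition state. The guess of 1.35 Å for N2-H2 is 0.08 Å shorter than the calculated value.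

One bond remains, the new one at the pyridone's oxygen. The saddle point shows H5-O3 with a bond order of 0.23. The product has H5-O3 of length 0.99 Å at the product end of the path, and the saddle point has H5-O3 at 1.44 Å at the transition state. The forecast of 1.30 Å for H5-O3 is 0.14 Å shorter than the calculated value. The potential was built to copy ωB97M-V in def2-TZVPD. A correction fitted to DFT on steps of this kind lowered the energy of the saddle point by three tenths of a kcal/mol. The electronic energies include no zero-point energy, while a hydrogen moves in this step.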